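Nothing is taken on trust here; each claim waits for its number. Start with what the drawing shows. The reactant `C[c:4]1[n:6][cH:2][nH:5][cH:7]1` is a five-membered ring of three carbons and two nitrogens. C4 carries a methyl group and is bonded in the ring to N6 and to C7. C2 bears one hydrogen and sits between the two nitrogens, N6 and N5. N5 carries a hydrogen of its own and is bonded to C7, which also bears a hydrogen. The product `[H]/[N:5]=[CH:7]/[C@:4]1(C)[N:6]=[CH:2]1` keeps the methyl group on C4, but C4 now belongs to a three-membered ring with N6 and C2, and the C7 and N5 pair hangs from C4 as a side chain with a double bond between them.

Two events can be read off directly. C4-C2 forms, across the old ring. N5-C2 breaks, which opens the old ring. The reacting atoms C4, C7, N5 and C2 make a ring of four atoms at the transition state. C4 has four single bonds in the product, so its drawn double bond is gone.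

What has to be known? How high is the top of the path? Where in the course of the bond changes does that top lie? How do C4-C2 and N5-C2 stand there, and how do they stand at the product end? Do the two bonds change together, or one after the other?

None of this can be said until the terms are fixed. For the energies, what follows is electronic energy at B3LYP-D3(BJ)/def2-SVP in the gas phase wherever nothing else is named, with each barrier counted from the minimum at the reactant end of the path. For the bonds, by bond order is meant the Wiberg bond order in the IAO basis.

Take the order of events, the question the drawing leaves open. The calculation gives a plain statement: along the path C4-C2 lags behind N5-C2.

Now the top of the path. What matters there is the distance between C4 and C2 set beside the distance between N5 and C2, each with its bond order. According to the calculation, 64% into the stretch of the path in which the bonds change, the electronic energy at B3LYP-D3(BJ)/def2-SVP in the gas phase stands at 109.2 kcal/mol above the minimum at the reactant end of the path; C4-C2 is 1.91 Å long (bond order 0.42), N5-C2 is 2.17 Å long (0.32).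

The height of that point is the barrier of the step, and a sceptic asks for it from two methods. On the geometries' own method the calculation gives a barrier of 109.2 kcal/mol in electronic energy above the minimum at the reactant end of the path at B3LYP-D3(BJ)/def2-SVP in the gas phase. Single-point energies on the same geometries give a barrier of 108.1 kcal/mol in electronic energy above the minimum at the reactant end of the path at ωB97M-V/def2-TZVP//B3LYP-D3(BJ)/def2-SVP in the gas phase.

What remains is the far end of the stretch. The things to look at are whether C4 and C2 stand at bonding distance, what bond order is left between N5 and C2, and what energy the three-membered ring with its side chain has there. In the calculation, 99% into the stretch of the path in which the bonds change, the electronic energy at B3LYP-D3(BJ)/def2-SVP in the gas phase stands at 78.2 kcal/mol above the minimum at the reactant end of the path; C4-C2 is 1.53 Å long (bond order 0.91), N5-C2 is 2.35 Å long (0.08).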